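The question: which bonds change in `C[C:3]1(C)[CH:1]=[C:9](c2ccc([N+](=O)[O-])cc2)[CH:7]=[CH:5][S:6]1>>C[C:3](C)=[CH:1]/[C:9](c1ccc([N+](=O)[O-])cc1)=[CH:7]\[CH:5]=[S:6]`, what stands at the reacting atoms on each side, and what margin applies to a further step of the same class?

Two methyl groups sit on C3, and C3 is bonded to S6; a para-nitrophenyl group sits on C9, which is joined to C3 through C1. Each of C1, C7 and C5 carries one hydrogen, and S6 carries no substituent beyond its two ring carbons.

As drawn, from left to right, this step is a six-electron ring opening of a 2H-thiopyran, in which the bond from sulfur to the saturated ring carbon breaks, to an open-chain thiocarbonyl compound with a cis middle double bond.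

The reactant has a ring of six atoms, one sulfur and five carbons, with a double bond between C1 and C9 and another between C7 and C5. The product is an open chain running from C3 through C1, C9, C7 and C5 to S6, with S6 at one end and C3 at the other. The bond that is lost is S6-C3. C3 has four neighbours in the reactant, namely S6, C1 and the two methyl carbons, and three in the product. S6 has two neighbours in the reactant and one in the product, C5. S6-C5 rises to a double bond, which gives the thiocarbonyl end of the product, with one hydrogen on C5. C3-C1 rises to a double bond, which places the two methyl groups on a doubly bonded carbon at the other end of the chain. C9-C7 rises to a double bond, the middle double bond of the chain, and it bears the para-nitrophenyl group at C9. C1-C9 drops to a single bond, and C7-C5 drops to a single bond.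

A reaction energy is the difference between the reactant and the product, each at its lowest located minimum; one set of geometries, optimised at B3LYP-D3(BJ)/def2-SVP, serves both levels; the energies are electronic, in the gas phase. From B3LYP-D3(BJ)/def2-SVP to ωB97M-V/def2-TZVP this step's reaction energy goes from 15.4 kcal/mol to 21.9 kcal/mol; the shift is +6.5 kcal/mol. In this class, with 290 steps counted, the median shift is +5.6 kcal/mol and eight of ten fall between +3.8 kcal/mol and +7.0 kcal/mol; this step, one of those counted, lies inside that span. Given a further step of the class, add 5.6 kcal/mol to the value at B3LYP-D3(BJ)/def2-SVP, and the result estimates its reaction energy at ωB97M-V/def2-TZVP, usually to within 1.8 kcal/mol, that span's farthest reach from its median; the margin tells how well the one level can stand in for the other in this class, not how accurate either is. This step by the rule: 15.4 kcal/mol plus 5.6 kcal/mol comes to 21.0 kcal/mol; at ωB97M-V/def2-TZVP the calculation gives 21.9 kcal/mol; the difference, 0.9 kcal/mol, is inside the margin.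

How often such an estimate holds was counted on some computed cases of the class; for further cases it may hold less often.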